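The bonds to be made and broken are read off the labelled reaction `CO/[C:7]([C:8](=[OH+])[CH:9]=[CH2:6])=[CH:5]\Cl>>CO[C:7]1=[C:8](O)[CH+:9][CH2:6][C@H:5]1Cl`. As drawn, from left to right, this step is a Nazarov cyclisation. One bond forms, C6-C5, and it joins the two ends of an open chain; the other changes are changes of bond order. The reactant is a cation with five carbons in a row: C6, C9, C8, C7 and C5. At the centre of this row stands C8, a carbonyl carbon whose oxygen bears one hydrogen and the formal positive charge. On one side of C8 lies C9, which carries one hydrogen and is double-bonded to C6, a methylene end. On the other side lies C7, which carries a methoxy group and is double-bonded to C5. C5 bears one hydrogen and a chlorine atom, and as drawn the chlorine and the methoxy group stand on the same side of that double bond. The two atoms that must bond are therefore the terminal alkene carbons, C6 with its two hydrogens and C5 with its chlorine. In the same step, C6-C9 drops to a single bond and C7-C5 drops to a single bond. The product holds a new five-membered carbon ring, made up of C5, C6, C9, C8 and C7. Its ring double bond joins C7, with the methoxy group, to C8, which now bears a hydroxyl group. The formal positive charge now stands on C9, a ring carbon with one hydrogen, and C5, with its hydrogen and chlorine, is a stereocentre as drawn. The geometries come from B3LYP-D3(BJ)/def2-SVP; the barriers, electronic energies in the gas phase, count from the reactant at its lowest located minimum. This step's barrier reads 17.9 kcal/mol at B3LYP-D3(BJ)/def2-SVP and 16.5 kcal/mol at B3LYP-D3(BJ)/def2-TZVP, a move by -1.4 kcal/mol. For that change the class's median is -0.4 kcal/mol over 130 steps computed alike; eight of ten lie between -1.5 kcal/mol and +0.2 kcal/mol; this step lies inside that span. Between B3LYP-D3(BJ)/def2-SVP and B3LYP-D3(BJ)/def2-TZVP the class's median move is small, -0.4 kcal/mol: on a next step of this class computed alike it is the allowance that counts: 1.1 kcal/mol around the barrier at B3LYP-D3(BJ)/def2-SVP with the median added, as in eight of ten or more of these steps. For this step the sum is 17.5 kcal/mol and the barrier at B3LYP-D3(BJ)/def2-TZVP 16.5 kcal/mol: 1.0 kcal/mol apart, within the allowance; with nothing added the two barriers lie 1.4 kcal/mol apart; this step is one of the 130 steps counted.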